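In `C/[N+:2]([CH2-:3])=[CH:1]\[C:5](C)=O.C[C:8]#[CH:6]>>C[N:2]1[CH2:3][CH:6]=[C:8](C)[C@H:1]1[C:5](C)=O`, an acetyl group sits on C1, with C5 as its carbonyl carbon, and C1 also carries one hydrogen. N2, next to C1, carries a methyl group, and C3, next to N2, is a methylene end with two hydrogens. On the alkyne, C8 carries a methyl group and C6 one hydrogen. As drawn, from left to right, this step is a 1,3-dipolar cycloaddition of an azomethine ylide to an alkyne. The ylide `[CH2-:3]/[N+:2](C)=[CH:1]/[C:5](C)=O` is drawn with three atoms in a row, C1, N2 and C3: a double bond joins C1 to N2, N2 bears the positive charge and C3 the negative one. The alkyne `[CH:6]#[C:8]C` is propyne, with its triple bond between C8 and C6. Two bonds form: C1-C8 joins the carbon bearing the acetyl group to the alkyne carbon bearing the methyl group, and C3-C6 joins the methylene end to the alkyne carbon bearing the hydrogen. In the product `C[C:5](=O)[C@@H:1]1[C:8](C)=[CH:6][CH2:3][N:2]1C` these new bonds close a five-membered ring, and no formal charge is left. C1 is now a stereocentre, C1-N2 has dropped to a single bond, and C8-C6 is a double bond in the ring.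
The two barriers told here count from the separated molecules; in this class two molecules meet at the saddle point; all at B3LYP-D3(BJ)/def2-SVP, geometries and harmonic frequencies too, as ideal gases at 298.15 K and 1 atm each. To the electronic barrier are added the changes in zero-point energy and thermal enthalpy and the entropy term, which is minus the temperature times the change in entropy. In free energy the barrier of this step reads 15.4 kcal/mol, in electronic energy 2.9 kcal/mol: they differ by the correction, +12.5 kcal/mol. +11.7 kcal/mol is the entropy term by itself: where two molecules moved and turned freely, one unit does so at the saddle point, and the rest has become vibration. 56 steps counted for the class: a median correction of +12.9 kcal/mol, four in five between +12.0 kcal/mol and +14.0 kcal/mol; this step's correction lies inside that range. A margin of 1.1 kcal/mol around the electronic barrier plus 12.9 kcal/mol took in at least four in five of these steps: keep it for a further step. 2.9 kcal/mol plus 12.9 kcal/mol makes 15.8 kcal/mol; computed: 15.4 kcal/mol; the gap, 0.4 kcal/mol, lies inside the margin.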